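`c1ccc([C@H:8]([F:2])[CH2:5][SiH3:7])nc1>>[F:2][SiH3:7].c1ccc([CH:8]=[CH2:5])nc1`

`c1cc([C@@H:8]([F:2])[CH2:5][SiH3:7])ccn1>>[F:2][SiH3:7].c1cc([CH:8]=[CH2:5])ccn1`

The pair shown is made of two reactions of a single class: from left to right as drawn, a four-centre beta-elimination of a 2-substituted ethylsilane each time.

Both reactions start from one molecule and end in two, and the same four atoms carry the bond changes in each. On each left-hand side stands a two-carbon chain: C8 bears F2 and a pyridine ring, and C5 is bonded to C8 and to the silicon atom Si7, which carries three hydrogens. On each right-hand side stand fluorosilane, in which F2 is bonded to Si7, and a vinylpyridine, in which C8 and C5 are the two alkene carbons. The new bond is Si7-F2. Si7-C5 breaks, and C8-F2 breaks. C5-C8, single on the left, rises to a double bond. The one group that is changed is the pyridyl ring, a 2-pyridyl group in the 2-pyridyl member and a 4-pyridyl group in the 4-pyridyl member. On both sides of each reaction this group sits on C8, an atom whose bonds change. The ring nitrogen is bonded directly to the ring carbon bearing C8 in the 2-pyridyl member, and it stands opposite that ring carbon in the 4-pyridyl member.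

Which member has the lower, that is the more negative, reaction energy is said only for differences above 1.0 kcal/mol; reactants and products keep the structures optimised at B3LYP-D3(BJ)/def2-SVP, where their harmonic frequencies are computed as well; right-hand side less left-hand side, taken between the separate, relaxed molecules of the two sides: that is either member's reaction energy; the reaction energies compared come from the single level B3LYP-D3(BJ)/def2-SVP, for the gas phase; free energy is meant at 298.15 K, with each molecule as an ideal gas at 1 atm; two product molecules have more free motion than the one reactant had, and only the free energy counts that gain of entropy.

Taken in electronic energy, the reaction energy is -7.3 kcal/mol in the 2-pyridyl member's case and -9.7 kcal/mol in the 4-pyridyl member's; the 4-pyridyl member's reaction energy is the lower of the two, by 2.4 kcal/mol.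

In free energy, -20.8 kcal/mol is computed as the reaction energy of the 2-pyridyl member, -22.7 kcal/mol as that of the 4-pyridyl member; the two differ by 1.9 kcal/mol, with the 4-pyridyl member the lower.

The 4-pyridyl member's reaction energy less the 2-pyridyl member's equals the energy of an exchange on paper, in which the 4-pyridyl member's reaction runs forwards and the 2-pyridyl member's backwards.

From electronic energy to free energy, -13.5 kcal/mol is the shift of the 2-pyridyl member's reaction energy and -13.0 kcal/mol that of the 4-pyridyl member's: the difference goes from -2.4 kcal/mol to -1.9 kcal/mol, a change of 0.5 kcal/mol.

The count for this class covers 104 pairs built from 88 reactions: a pair's difference changes by a median of 0.4 kcal/mol, against 13.4 kcal/mol for a reaction energy alone, both as sizes; in eight pairs out of ten the change is 0.7 kcal/mol or less; a lower member can be named in electronic energy in 73 pairs: in free energy the same member is lower in 70, the other in none, and the call is too close in 3; this pair is part of that count.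

Given a further pair from this class, carry the difference in electronic energy over unchanged; eight times out of ten the difference in free energy lies within 0.7 kcal/mol of that; in 70 of the 73 ranked pairs the lower member stays the same; single reaction energies are shifted at least twice as much, 13.4 kcal/mol against 0.4 kcal/mol in the median; the accuracy of the harmonic treatment is not what these counts test.

Carried over unchanged, this pair's difference would be off by 0.5 kcal/mol, within the 0.7 kcal/mol allowed; the ranking is the same both times: the 4-pyridyl member lies lower in electronic energy and in free energy.

How often such an estimate holds was counted on some computed cases of the class; for further cases it may hold less often.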